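Will this carbonyl take part at all? That is the first thought on seeing `Br/[CH:8]=[CH:9]/[CH:2]=[CH2:5].c1cc(C[CH:7]=[O:4])ccn1>>Br[C@H:8]1[CH:9]=[CH:2][CH2:5][O:4][C@H:7]1Cc1ccncc1`. As drawn, from left to right, this step is a hetero-Diels-Alder reaction of a diene with a heterodienophile. In the drawing, partner A is `[CH2:5]=[CH:2]/[CH:9]=[CH:8]/Br`, which bears C2, C5, C8 and C9, and partner B is `[O:4]=[CH:7]Cc1ccncc1`, which bears O4 and C7. Partner A carries a bromine on C8, and C5 is its methylene end. Partner B carries a pyridylmethyl group on C7. Two bonds form, C8-C7 and C5-O4, and they close a ring of six atoms. C9-C2 rises to a double bond, while C8-C9, C2-C5 and C7-O4 each drop to a single bond.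

What can be said before any calculation, and on what grounds? The forecaster reasoned that an aldehyde carbonyl with no Lewis acid would be a poor partner for an ordinary diene. Its pi bond was thought to overlap poorly with the diene ends. The bromine on C8 was thought to deactivate that end mildly. The pyridylmethyl group on C7 should add hardly any activation. The forecaster concluded that the barrier would carry the cost of all three.

The forecaster pictured C8 attacking the electrophilic carbon C7. It expected C8-C7 to be the more developed bond at the saddle point. It reasoned that oxygen would be the less willing terminus and that C5-O4 would trail. The bromine on C8 should keep the C8-C7 distance from getting very short. The forecaster weighed the barrier against the energy of making the ring and judged that the transition state should lie midway along the path.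

What has to be known first is how high the climb is, and for that a convention is needed: what follows is electronic energy at ωB97M-V/def2-TZVP on geometries from B3LYP-D3(BJ)/def2-SVP in the gas phase, with each barrier counted from the separated molecules, wherever nothing else is named. The barrier in electronic energy above the separated molecules in the gas phase, always with the saddle point and the minima on both sides as optimised at B3LYP-D3(BJ)/def2-SVP, comes to 16.0 kcal/mol at B3LYP-D3(BJ)/def2-SVP, 28.5 kcal/mol at B3LYP/6-31G(d), 18.3 kcal/mol at PBE0-D3(BJ)/def2-TZVP, 20.1 kcal/mol at ωB97X-D/def2-SVP and 22.7 kcal/mol at ωB97M-V/def2-TZVP. The blind forecast of 28.0 kcal/mol for the barrier in electronic energy above the separated molecules at ωB97M-V/def2-TZVP//B3LYP-D3(BJ)/def2-SVP in the gas phase proved 5.3 kcal/mol too high.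

What does reaching the saddle point cost each partner? The 27.9 kcal/mol of electronic energy to distort partner A, the 13.7 kcal/mol of electronic energy to distort partner B and the electronic interaction energy of -25.6 kcal/mol between them add up to the barrier of 16.0 kcal/mol in electronic energy above the separated molecules at B3LYP-D3(BJ)/def2-SVP in the gas phase. The other end of the path lies at a reaction energy of -30.9 kcal/mol between the separate, relaxed molecules of the two sides, in electronic energy at ωB97M-V/def2-TZVP//B3LYP-D3(BJ)/def2-SVP in the gas phase.

Is the saddle point a genuine one, and what kind of path does it sit on? The optimised structure has a single imaginary frequency of 540i cm-1, and the path runs in one stage. Then the geometry, one contact at a time. For the carbon-carbon contact the yardstick is C8-C7 measuring 1.54 Å at the product end of the path, and the saddle point brings C8-C7 measuring 2.08 Å at the transition state. The forecast of 2.10 Å for C8-C7 proved 0.02 Å too long, which counts as a hit. The carbon-oxygen contact has its yardstick in C5-O4 measuring 1.42 Å at the product end of the path, and the computed saddle point has C5-O4 measuring 1.99 Å at the transition state. The forecast of 2.40 Å for C5-O4 proved 0.41 Å too long. In the motion across the saddle, C8-C7 makes up 55% of the stretching of the two forming bonds in the imaginary mode and C5-O4 makes up 45% of the stretching of the two forming bonds in the imaginary mode.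

Next come charge and bond order: bond orders are Wiberg bond orders in the IAO basis and charges are IAO charges, at B3LYP-D3(BJ)/def2-SVP. Two orbital gaps are on offer: a gap of 5.4 eV from the HOMO of partner A to the LUMO of partner B at B3LYP-D3(BJ)/def2-SVP and a gap of 5.6 eV from the HOMO of partner B to the LUMO of partner A at B3LYP-D3(BJ)/def2-SVP. Which way does charge move? Partner A has given up 0.18 e of charge at the transition state, and partner B has taken up 0.18 e of charge at the transition state.

How far have the bonds come at that point? The old carbonyl bond shows a C7-O4 bond order of 1.44 at the transition state, and the central bond of the diene shows a C9-C2 bond order of 1.43. C8-C7 stands at 46% of its change in bond order, and C5-O4 stands at 39% of its change in bond order. The two forming bonds have made 42% of their change in bond order on average. The blind forecast that the transition state would be central holds: this is a central transition state.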